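`C[SiH:7](C)[CH2:8][CH:9]=[O:5]>>C[SiH:7](C)[O:5][CH:9]=[CH2:8]`

`C[SiH:7](C)[CH2:8][C:9](c1c(F)c(F)c(F)c(F)c1F)=[O:5]>>C[SiH:7](C)[O:5][C:9](c1c(F)c(F)c(F)c(F)c1F)=[CH2:8]`

Read from left to right, both reactions drawn here are of one class: each is a 1,3-shift of a silyl group from carbon to oxygen.

In the hydrogen member and the pentafluorophenyl member alike, the reacting core is a chain of four atoms: Si7, C8, C9 and O5. Si7 carries two methyl groups and one hydrogen atom, and all three stay on it from reactant to product. C8 is a methylene carbon joining Si7 to C9, and C9 is a carbonyl carbon, double-bonded to O5. In both reactions Si7-O5 forms and Si7-C8 breaks. As drawn, C8-C9 rises to a double bond and C9-O5 drops to a single bond.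

The two reactants differ in one group, the one on C9. In the hydrogen member that group is a hydrogen atom, and the reactant is an aldehyde. In the pentafluorophenyl member it is a benzene ring with fluorine on each of its five free ring positions, and the reactant is an aryl ketone. C9 is an end of neither Si7-O5 nor Si7-C8, so the group stands on an atom next to C8 and next to O5, the two atoms at which silicon's bonds are made and broken. Each product is a silyl enol ether: O5 bridges Si7 and C9, C8 is a methylene end, and the group of that member remains on C9.

For either member a barrier is the height above the reactant at its lowest located minimum; the barriers are told at B3LYP-D3(BJ)/def2-SVP, in the gas phase, all of them; which barrier is the lower is said only for gaps over 1.0 kcal/mol; the geometries come from B3LYP-D3(BJ)/def2-SVP for both kinds of energy, the harmonic frequencies from the same level; to get the zero-point-corrected energy, the harmonic vibrations' zero-point energy is added to the electronic energy.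

In electronic energy, the hydrogen member has a barrier of 35.0 kcal/mol and the pentafluorophenyl member one of 36.3 kcal/mol: the two lie 1.3 kcal/mol apart, and the hydrogen member has the lower barrier.

In the zero-point-corrected energy the barrier is 34.3 kcal/mol for the hydrogen member and 35.3 kcal/mol for the pentafluorophenyl member; at 1.0 kcal/mol apart the two are too close to call.

With the change of the kind of energy the hydrogen member's barrier moves by -0.7 kcal/mol and the pentafluorophenyl member's by -1.0 kcal/mol: the gap (the pentafluorophenyl member's barrier less the hydrogen member's) goes from +1.3 kcal/mol to +1.0 kcal/mol and so moves by 0.3 kcal/mol.

Across 196 counted pairs of 185 reactions in this class, a gap moves by 0.2 kcal/mol in the median where a barrier moves by 0.9 kcal/mol (sizes alone), and by 0.3 kcal/mol or less in eight pairs of ten; the order that is called in electronic energy, in 127 pairs, stands in the zero-point-corrected energy in 122, is turned round in none and is too close to call in 5; this pair is one of those counted.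

Where a further pair of the class comes in, the gap in electronic energy carries over to the zero-point-corrected energy as it is, within 0.3 kcal/mol in eight cases of ten; a barrier by itself moves by 0.9 kcal/mol in the median, at least twice as far as a gap (0.2 kcal/mol); how true the harmonic treatment is lies outside these numbers.

This pair's gap moves by 0.3 kcal/mol, within the 0.3 kcal/mol that eight of ten keep; the pair's order, called in electronic energy, comes too close to call in the zero-point-corrected energy.

How often such an estimate holds was counted on some computed cases of the class; for further cases it may hold less often.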